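`c1ccc(/[CH:6]=[CH:1]/[CH2:2][SiH3:9])nc1`

A: What does the group on C6 do to the barrier of `c1ccc(/[CH:6]=[CH:1]/[CH2:2][SiH3:9])nc1>>c1ccc([C@H:6]([SiH3:9])[CH:1]=[CH2:2])nc1`?

B: Read the drawing before any energy. Which bonds change?

A: The silyl group moves across the allyl unit. Si9-C6 forms and Si9-C2 breaks. C2-C1 rises to a double bond and C1-C6 drops to a single bond.

B: That drawing has a 2-pyridyl group on C6. What is the other member?

A: It is `FC(F)(F)c1ccc(/[CH:6]=[CH:1]/[CH2:2][SiH3:9])cc1`, the same chain with a 4-(trifluoromethyl)phenyl group on C6. The nitrogen of the 2-pyridyl ring stands next to the ring carbon bonded to C6. In the other member the trifluoromethyl group stands on the ring carbon opposite that bond.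

B: The changed group stands on C6, an atom that gains a bond. C2, the atom that loses one, lies beyond C1. Does the barrier respond to the change at all? And if it does, is the response visible at the bond to C6, or at the bond to C2?

A: The barrier comes to hand once its terms are clear. Barriers are counted from the reactant at its lowest located minimum; unless something else is named they are given in electronic energy, in the gas phase, at ωB97M-V/def2-TZVP//B3LYP-D3(BJ)/def2-SVP. For this pair, going from the 4-(trifluoromethyl)phenyl member to the 2-pyridyl member lowers the barrier in electronic energy above the reactant at its lowest located minimum at ωB97M-V/def2-TZVP//B3LYP-D3(BJ)/def2-SVP in the gas phase by 2.3 kcal/mol, from 46.8 kcal/mol to 44.5 kcal/mol.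

B: Now the transition states. Bond orders are Wiberg bond orders in the IAO basis, at B3LYP-D3(BJ)/def2-SVP. The new bond at C6 is the one to ask about, beside the old one at C2. How far has Si9-C6 come against Si9-C2 in the 2-pyridyl member?

A: In the optimised structure, Si9-C2 is further along than Si9-C6 at the transition state of the 2-pyridyl member, and Si9-C6 at the transition state of the 2-pyridyl member, 2.36 Å, is shorter than Si9-C2, 2.41 Å.

B: And the same two bonds in the 4-(trifluoromethyl)phenyl member?

A: At the transition state of the 4-(trifluoromethyl)phenyl member, Si9-C6 is less advanced than Si9-C2, and Si9-C2 at the transition state of the 4-(trifluoromethyl)phenyl member, 2.43 Å, is longer than Si9-C6, 2.35 Å.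

B: Set those side by side, with the shares of bond-order change as well. What do they come to?

A: Side by side, the two members are about the same in the Si9-C6 distance, the Si9-C2 distance, the share of its change in bond order that Si9-C6 has made and the share of its change in bond order that Si9-C2 has made, all at the transition state.

B: Where on the path does each transition state stand?

A: The calculation places them plainly: the transition state is central in both members.

B: And where does the step end?

A: Each product has silicon on C6 and a double bond between C1 and C2. Between those products and their reactants, the reaction energy in electronic energy between the separate, relaxed molecules of the two sides at ωB97M-V/def2-TZVP//B3LYP-D3(BJ)/def2-SVP in the gas phase for the 4-(trifluoromethyl)phenyl member, 4.5 kcal/mol, and that for the 2-pyridyl member, 4.0 kcal/mol, are about the same.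

B: And the two barriers at the level of the geometries?

A: The barrier in electronic energy above the reactant at its lowest located minimum at B3LYP-D3(BJ)/def2-SVP in the gas phase for the 4-(trifluoromethyl)phenyl member, 47.5 kcal/mol, is higher than that for the 2-pyridyl member, 45.2 kcal/mol.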